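`CC[C:2](C)=[N+:1]=[N-:5].C[C:7]#[C:3]C=O`

Two bonds form in this step, C2-C7 and N5-C3. The first partner is `CC[C:2](C)=[N+:1]=[N-:5]`, in which C2 is doubly bonded to N1 and N1 to the terminal N5; with labels it is written `CC[C:2](C)=[N+:1]=[N-:5]`. The second is `CC#CC=O`, with labels `C[C:7]#[C:3]C=O`, whose triple bond joins C7, which bears a methyl group, to C3, which bears the aldehyde group. In the product `CC[C@@:2]1(C)[N:1]=[N:5][C:3](C=O)=[C:7]1C` the atoms C2, N1, N5, C3 and C7 make up a ring. The bond C2-N1 drops to a single bond and the bond C3-C7 to a double bond in the drawn structures. At the transition state the reacting atoms form a ring of five atoms. How high is the saddle point, and what does that height depend on? How does the number change with the kind of energy? How does it change with the point from which it is counted?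

For the energies of this paragraph, barriers are counted from the separated molecules; unless something else is named they are given in electronic energy, in the gas phase, at ωB97M-V/def2-TZVP//B3LYP-D3(BJ)/def2-SVP. In that convention the cycloaddition has a barrier of 8.1 kcal/mol in electronic energy above the separated molecules at ωB97M-V/def2-TZVP//B3LYP-D3(BJ)/def2-SVP in the gas phase.

The kind of energy comes next. Zero-point energy is the vibrational energy that a molecule keeps even in its ground vibrational state. With it included, the calculation finds a barrier of 9.6 kcal/mol in electronic energy with zero-point energy above the separated molecules at ωB97M-V/def2-TZVP//B3LYP-D3(BJ)/def2-SVP in the gas phase. The thermal terms then lead to a barrier of 8.7 kcal/mol in enthalpy above the separated molecules at ωB97M-V/def2-TZVP//B3LYP-D3(BJ)/def2-SVP in the gas phase. For the same saddle point the free energy comes out as a barrier of 23.6 kcal/mol in free energy (harmonic, 1 atm) above the separated molecules at ωB97M-V/def2-TZVP//B3LYP-D3(BJ)/def2-SVP in the gas phase. As for the size of this step at the level of the geometry, going from electronic energy to free energy (harmonic, 1 atm) at B3LYP-D3(BJ)/def2-SVP in the gas phase raises the barrier, counted from the separated molecules, by 15.5 kcal/mol. A different treatment of the low modes yields a barrier of 23.4 kcal/mol in free energy (low modes after Grimme, 1 atm) above the separated molecules at ωB97M-V/def2-TZVP//B3LYP-D3(BJ)/def2-SVP in the gas phase. The choice of standard state remains, and the harmonic value for the other one is a barrier of 21.7 kcal/mol in free energy (harmonic, 1 M) above the separated molecules at ωB97M-V/def2-TZVP//B3LYP-D3(BJ)/def2-SVP in the gas phase.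

The starting point of the count is the other variable. From where else can the height of this saddle point be counted? For the second starting point the computed value is a barrier of 12.8 kcal/mol in electronic energy above the complex of the two partners at ωB97M-V/def2-TZVP//B3LYP-D3(BJ)/def2-SVP in the gas phase. The free energy on this zero is a barrier of 16.0 kcal/mol in free energy (harmonic, 1 M) above the complex of the two partners at ωB97M-V/def2-TZVP//B3LYP-D3(BJ)/def2-SVP in the gas phase. As for the distance between the two zeros at the level of the geometry, counted from the complex of the two partners the barrier in electronic energy at B3LYP-D3(BJ)/def2-SVP in the gas phase is 6.4 kcal/mol higher than counted from the separated molecules. One caution: in a basis of this size each partner borrows the other's basis functions once the two are close, which lowers the complex and the transition state by a few kcal/mol against the separated molecules (basis-set superposition).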